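In `COC(=O)C[C-:9]([C:7](C)=[CH2:3])[N+:1](C)=[CH2:8]>>COC(=O)C[C:9]1=[C:7](C)[CH2:3][CH2:8][N:1]1C`, C8-C3 has to be made, and what has to be broken are the second bonds of C7-C3 and N1-C8, each of which drops to a single bond. The step drawn here, read from left to right, is a 1,5-electrocyclisation of a C-vinyl azomethine ylide. On the left stands an open chain built around C9, the carbon with the formal negative charge. C9 is bonded to N1, to C7 and to a methylene that leads to a methyl ester group. N1 bears the formal positive charge, a methyl group and a double bond to the methylene end C8. C7 bears a methyl group and a double bond to the methylene end C3. The new bond joins these two methylene ends, each with two hydrogens on it. On the right stands a neutral molecule with a five-membered ring of N1, C9, C7, C3 and C8. C9-C7 rises to a double bond inside this ring. C3 and C8 are ring methylenes, and N1 is a ring nitrogen with zero formal charge. A reaction energy is the difference between the reactant and the product, each at its lowest located minimum; the comparison is of electronic energies in the gas phase; the geometries come from B3LYP-D3(BJ)/def2-SVP and stay the same at both levels. From B3LYP-D3(BJ)/def2-SVP to B3LYP-D3(BJ)/def2-TZVP this step's reaction energy goes from -44.7 kcal/mol to -42.2 kcal/mol; the shift is +2.5 kcal/mol. In this class, with 169 steps counted, the shift has a median of +2.8 kcal/mol, eight of ten from +2.3 kcal/mol to +3.8 kcal/mol; this step, one of those counted, lies inside that span. For a further step in this class, the class's rule gives that step's reaction energy at B3LYP-D3(BJ)/def2-TZVP as the one at B3LYP-D3(BJ)/def2-SVP plus 2.8 kcal/mol, give or take 1.0 kcal/mol (how far that span reaches from its median); it is the shift's spread that the margin measures: how near either level comes to the true value is another matter. On this step: -44.7 kcal/mol plus 2.8 kcal/mol gives -41.9 kcal/mol; at B3LYP-D3(BJ)/def2-TZVP the calculation gives -42.2 kcal/mol; the two values lie 0.3 kcal/mol apart, inside the margin; without the median shift the two values lie 2.5 kcal/mol apart.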